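Look at what sits on the reacting atoms in `O=S(=O)(c1ccccc1)[N:4]=[N+:8]=[N-:9].C/[CH:5]=[CH:7]\CC#N>>C[C@H:5]1[N:4](S(=O)(=O)c2ccccc2)[N:8]=[N:9][C@H:7]1CC#N`. N4 carries a sulfonyl group with a phenyl ring, N9 stands at the free end of the azide, and N8 lies between them. On the alkene, C5 carries a methyl group and C7 a cyanomethyl group, whose cyano group stands one methylene away from C7. Which bonds must change? N4-C5 forms and N9-C7 forms, while C5-C7 drops to a single bond and N4-N8 drops to a single bond. You can see a five-membered ring in the product, `C[C@@H]1[C@H](CC#N)N=NN1S(=O)(=O)c1ccccc1`. The step drawn here, read from left to right, is a 1,3-dipolar cycloaddition of an azide to an alkene.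

What should you expect from these structures alone? The forecaster reasoned that the sulfonyl group would pull electron density out of the azide. It thought the alkene only mildly electron-rich, with the cyano group insulated by one methylene. The forecaster judged the electronic match decent but not strongly activated. The forecaster expected a price from two substituents entering the forming ring at once. It expected a further price from the sulfonyl group on the nitrogen that bonds to C5. The forecaster reasoned that turning two pi bonds into two sigma bonds should release energy. It expected the nitrogen-nitrogen double bond left in the ring and the substituents to hold that gain back.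

So how high is the climb? Before we answer, note that energies are given in electronic energy at ωB97M-V/def2-TZVP//B3LYP-D3(BJ)/def2-SVP in the gas phase, unless something else is named, and a barrier is counted from the separated molecules. The calculation arrives at a barrier of 17.1 kcal/mol in electronic energy above the separated molecules at ωB97M-V/def2-TZVP//B3LYP-D3(BJ)/def2-SVP in the gas phase. As for that climb, the blind forecast of 21.0 kcal/mol for the barrier in electronic energy above the separated molecules at ωB97M-V/def2-TZVP//B3LYP-D3(BJ)/def2-SVP in the gas phase came out 3.9 kcal/mol too high.

What happens if you keep the geometries and change the method? On the geometries optimised at B3LYP-D3(BJ)/def2-SVP, the saddle point's and those of the minima on both sides, the barrier in electronic energy above the separated molecules in the gas phase comes to 9.2 kcal/mol at B3LYP-D3(BJ)/def2-SVP, 21.1 kcal/mol at B3LYP/6-31G(d), 13.8 kcal/mol at M06-2X/6-31G(d), 10.0 kcal/mol at PBE0-D3(BJ)/def2-SVP and 17.1 kcal/mol at ωB97M-V/def2-TZVP. Now compare each with the method used for the geometries. Set against B3LYP-D3(BJ)/def2-SVP, B3LYP/6-31G(d)//B3LYP-D3(BJ)/def2-SVP raises the barrier, counted from the separated molecules, by 11.9 kcal/mol, both in electronic energy in the gas phase. Next, set against B3LYP-D3(BJ)/def2-SVP, M06-2X/6-31G(d)//B3LYP-D3(BJ)/def2-SVP raises the barrier, counted from the separated molecules, by 4.6 kcal/mol, both in electronic energy in the gas phase. Finally, set against B3LYP-D3(BJ)/def2-SVP, PBE0-D3(BJ)/def2-SVP//B3LYP-D3(BJ)/def2-SVP moves the barrier, counted from the separated molecules, by 0.8 kcal/mol, which counts as about the same, both in electronic energy in the gas phase.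

And what does a continuum solvent do to this saddle point? Start with one solvent: going from the gas phase to a conductor-like polarizable continuum model of acetonitrile at B3LYP-D3(BJ)/def2-SVP, in electronic energy, raises the barrier, counted from the separated molecules, by 2.3 kcal/mol. With its other model, going from the gas phase to the SMD (solvation model based on density) continuum model of acetonitrile at B3LYP-D3(BJ)/def2-SVP, in electronic energy, moves the barrier, counted from the separated molecules, by 0.2 kcal/mol, which counts as about the same. Now take the second solvent: going from the gas phase to a conductor-like polarizable continuum model of toluene at B3LYP-D3(BJ)/def2-SVP, in electronic energy, raises the barrier, counted from the separated molecules, by 1.4 kcal/mol. With its other model, going from the gas phase to the SMD (solvation model based on density) continuum model of toluene at B3LYP-D3(BJ)/def2-SVP, in electronic energy, moves the barrier, counted from the separated molecules, by 0.1 kcal/mol, which counts as about the same.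

Where does the step lead? The path closes with a -21.8 kcal/mol reaction energy in electronic energy between the minima at the two ends of the path at ωB97M-V/def2-TZVP//B3LYP-D3(BJ)/def2-SVP in the gas phase. The geometry's own method gives a -18.0 kcal/mol reaction energy in electronic energy between the minima at the two ends of the path at B3LYP-D3(BJ)/def2-SVP in the gas phase. The calculation also yields a -31.2 kcal/mol reaction energy in electronic energy between the separate, relaxed molecules of the two sides at ωB97M-V/def2-TZVP//B3LYP-D3(BJ)/def2-SVP in the gas phase. The blind forecast of -28.0 kcal/mol for the reaction energy in electronic energy between the separate, relaxed molecules of the two sides at ωB97M-V/def2-TZVP//B3LYP-D3(BJ)/def2-SVP in the gas phase came out 3.2 kcal/mol too high.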